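`C[Si](C)(C)O[C:9]1=[CH:3][CH:8]=[CH:5][CH2:4][S:2](=O)(=O)[CH2:1]1`

The bonds at issue are C4-S2 and C1-S2, in the reaction `C[Si](C)(C)O[C:9]1=[CH:3][CH:8]=[CH:5][CH2:4][S:2](=O)(=O)[CH2:1]1>>C[Si](C)(C)O[C:9](/[CH:3]=[CH:8]\[CH:5]=[CH2:4])=[CH2:1].O=[S:2]=O`. As drawn, from left to right, this step is a cheletropic loss of sulfur dioxide from a 2,7-dihydrothiepine 1,1-dioxide to a hexa-1,3,5-triene whose middle double bond is cis along the chain. The reactant is a seven-membered ring of six carbons and one sulfur. S2 carries two oxo oxygens and is flanked by two methylene carbons, C1 and C4. C1 is bonded to C9, which bears the trimethylsilyloxy group and is double-bonded to C3. C3 is joined by a single bond to C8, C8 is double-bonded to C5, and C5 is bonded to C4. C3, C8 and C5 each carry one hydrogen. C4-S2 and C1-S2 break in this step, and S2 leaves with its two oxygens as sulfur dioxide. The organic product is an open chain of six carbons in the order C1, C9, C3, C8, C5, C4. The new bonding lies between carbons that are already neighbours in the ring. C9-C1, C8-C3 and C4-C5 each rise to a double bond, while C3-C9 and C5-C8 each drop to a single bond. On the product side, C1 and C4 are the methylene ends of the chain. One set of geometries, optimised at B3LYP-D3(BJ)/def2-SVP, serves both levels; a reaction energy is the difference between the separate, relaxed molecules of the two sides; the comparison is of electronic energies in the gas phase. This step's reaction energy reads 16.7 kcal/mol at B3LYP-D3(BJ)/def2-SVP and 22.3 kcal/mol at ωB97M-V/def2-TZVP; the shift is +5.6 kcal/mol. Among the 137 steps counted for this class, the median shift is +7.2 kcal/mol, with eight of ten between +5.3 kcal/mol and +8.6 kcal/mol; among those counted, this step lies inside that span. On a further step of the class, add 7.2 kcal/mol to its reaction energy at B3LYP-D3(BJ)/def2-SVP to estimate the one at ωB97M-V/def2-TZVP, usually to within 1.9 kcal/mol, that span's farthest reach from its median; the margin tells how well the one level can stand in for the other in this class, not how accurate either is. Applied to this step, the rule turns 16.7 kcal/mol into 23.9 kcal/mol (plus 7.2 kcal/mol), where ωB97M-V/def2-TZVP gives 22.3 kcal/mol, a gap of 1.6 kcal/mol, inside the margin.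

How often such an estimate holds was counted on some computed cases of the class; for further cases it may hold less often.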